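`[CH2:7]=[N+:6]=[N-:4].O=[N+]([O-])c1ccc([C:1]#[CH:8])cc1>>O=[N+]([O-])c1ccc([C:1]2=[CH:8][CH2:7][N:6]=[N:4]2)cc1`

`[CH2:7]=[N+:6]=[N-:4].COC[C:1]#[CH:8]>>COC[C:1]1=[CH:8][CH2:7][N:6]=[N:4]1`

The two reactions drawn here belong to one class: read from left to right, each is a 1,3-dipolar cycloaddition of a diazo compound to an alkyne.

Same in both, the 4-nitrophenyl member and the methoxymethyl member: the dipole is diazomethane, with C7 its methylene carbon, N6 the central nitrogen carrying the formal plus charge and N4 the terminal nitrogen carrying the formal minus charge. The other partner is in each case a terminal alkyne, where C8 carries one hydrogen and C1 carries the substituent. Two bonds form, C7-C8 and N4-C1, and no bond is severed outright. C7-N6 drops to a single bond, and C8-C1 is drawn triple on the left and double on the right. The one thing changed is the group on C1, so it sits directly on an atom that takes a new bond. In the 4-nitrophenyl member that group is a benzene ring joined to C1 through one ring carbon, with a nitro group on the opposite ring carbon. In the methoxymethyl member it is a methylene carbon joined to C1 and bearing a methoxy oxygen. Each product is a five-membered ring of C1, C8, C7, N6 and N4, with N6 and N4 doubly bonded and no formal charges on them.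

Which barrier is the lower is said only for gaps over 1.0 kcal/mol; no structure is optimised anew for either level: the geometries are those of B3LYP-D3(BJ)/def2-SVP; the zero of both barriers is the separated molecules; every barrier below is an electronic energy in the gas phase. At B3LYP-D3(BJ)/def2-SVP one finds a barrier of 10.3 kcal/mol for the 4-nitrophenyl member and of 11.3 kcal/mol for the methoxymethyl member, a gap of 1.0 kcal/mol: too close to call. The 4-nitrophenyl member's barrier stands at 12.0 kcal/mol and the methoxymethyl member's at 13.2 kcal/mol at B3LYP-D3(BJ)/def2-TZVP; the gap is 1.2 kcal/mol, and the lower barrier is the 4-nitrophenyl member's. The 4-nitrophenyl member's barrier moves by +1.7 kcal/mol from B3LYP-D3(BJ)/def2-SVP to B3LYP-D3(BJ)/def2-TZVP, the methoxymethyl member's by +1.9 kcal/mol; taken as the methoxymethyl member's barrier less the 4-nitrophenyl member's, the gap is +1.0 kcal/mol at B3LYP-D3(BJ)/def2-SVP and +1.2 kcal/mol at B3LYP-D3(BJ)/def2-TZVP, a move of 0.2 kcal/mol. With 560 pairs of 484 reactions of this class counted, the same change of level moves a barrier by 2.5 kcal/mol in the median and a pair's gap by 0.4 kcal/mol, sizes without sign; eight of ten gaps move by 1.0 kcal/mol or less; of the 403 pairs with a called gap at B3LYP-D3(BJ)/def2-SVP the order is the same at B3LYP-D3(BJ)/def2-TZVP for 353, the other way round for 1 and too close to call for 49; the class's count takes in this pair too. If a further pair of this class is in question, carry the gap over from B3LYP-D3(BJ)/def2-SVP to B3LYP-D3(BJ)/def2-TZVP unchanged and allow 1.0 kcal/mol, which covers eight cases of ten; the barriers themselves move at least twice as far: 2.5 kcal/mol in the median against 0.4 kcal/mol; how true either level is lies outside these numbers. For this pair the gap's move is 0.2 kcal/mol: within the 1.0 kcal/mol that covers eight cases of ten; the order of the two is too close to call at B3LYP-D3(BJ)/def2-SVP and called at B3LYP-D3(BJ)/def2-TZVP, with the 4-nitrophenyl member the lower.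

How often such an estimate holds was counted on some computed cases of the class; for further cases it may hold less often.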